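`C[N+:8]([C-:1](C1CCC1)[CH:7]=[CH2:9])=[CH2:2]`

The bonds to be made and broken lie among C1, C2, C7, N8 and C9 in `C[N+:8]([C-:1](C1CCC1)[CH:7]=[CH2:9])=[CH2:2]>>C[N:8]1[C:1](C2CCC2)=[CH:7][CH2:9][CH2:2]1`. As drawn, from left to right, this step is a 1,5-electrocyclisation of a C-vinyl azomethine ylide. The reactant `[CH2:9]=[CH:7][C-:1](C1CCC1)[N+:8](=[CH2:2])C` is a neutral molecule with two formal charges, a positive one on N8 and a negative one on C1. Its reacting atoms form an open chain that runs C2, N8, C1, C7, C9. Both ends of this chain, C2 and C9, are methylene carbons. N8 bears a methyl group, is doubly bonded to C2 and singly bonded to C1. C1 has no hydrogen: besides N8 and C7 it bears a cyclobutyl group, a four-membered carbon ring attached through one of its carbons. C7 is a methine carbon, singly bonded to C1 and doubly bonded to C9. The methyl group on N8 and the cyclobutyl group on C1 stand outside the bonds that change, and no hydrogen changes its place. One bond has to be made: C2-C9 forms between the two methylene ends of the chain. No bond breaks outright, and three bonds change their order as drawn. N8-C2 drops to a single bond, C7-C9 drops to a single bond, and C1-C7 rises to a double bond. The product `C[N:8]1[CH2:2][CH2:9][CH:7]=[C:1]1C1CCC1` is an isomer of the reactant with a new five-membered ring of N8, C1, C7, C9 and C2. It carries no formal charges, and its one remaining double bond lies in the ring, at the carbon that bears the cyclobutyl group. Counted from the reactant at its lowest located minimum: electronic energies, gas phase, geometries from B3LYP-D3(BJ)/def2-SVP throughout. This step's barrier is 10.8 kcal/mol at M06-2X/def2-TZVP and 8.2 kcal/mol at ωB97M-V/def2-TZVP: it moves by -2.6 kcal/mol. Of its class 93 steps are computed alike: for them that move has a median of -1.6 kcal/mol, and eight of ten lie between -2.4 kcal/mol and -1.4 kcal/mol: this step lies under the lower end of that span. In eight of ten or more of these steps the class's median, added to the barrier at M06-2X/def2-TZVP, gave the barrier at ωB97M-V/def2-TZVP to within 0.8 kcal/mol: on a next step of the class computed alike allow for that much. For this step the sum is 9.2 kcal/mol and the barrier at ωB97M-V/def2-TZVP 8.2 kcal/mol: 1.0 kcal/mol apart, outside the allowance; taken as it is, the barrier at M06-2X/def2-TZVP misses that at ωB97M-V/def2-TZVP by 2.6 kcal/mol; this step is itself among the 93 steps counted.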